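The bond to be made and the bond to be broken carry their atom labels in the reaction `COCC[N+:7]([B-:9](F)(F)[CH2:8][CH:6]=[CH2:5])=[CH2:3]>>COCC[N:7]([B:9](F)F)[CH2:3][CH2:5][CH:6]=[CH2:8]`. As drawn, from left to right, this step is a transfer of the allyl group from boron to the imine carbon within the adduct of an allylborane with an imine, over a ring of six, giving an aminoborane. The bond to be made is C5-C3, and the bond to be broken is C8-B9. The reactant `[CH2:5]=[CH:6][CH2:8][B-:9](F)(F)[N+:7](=[CH2:3])CCOC` is overall neutral, with a formal positive charge on N7 and a formal negative charge on B9, and a single bond joins these two atoms. B9 bears two fluorine atoms and the allyl group, held through its methylene carbon C8; C6 is the middle carbon of that group, and C5 is the methylene carbon at its other end, double-bonded to C6. N7 bears a methoxyethyl chain and is double-bonded to C3, a methylene carbon with two hydrogens. The product `[CH2:8]=[CH:6][CH2:5][CH2:3][N:7](CCOC)[B:9](F)F` carries no formal charge. In it, N7 holds C3 by a single bond, and C3 is tied to C5 through the new C5-C3 bond. B9 bears its two fluorine atoms and N7. The C5-C6 double bond has become a single bond, and the new C6-C8 double bond makes C8 the terminal methylene of a butenyl chain on nitrogen. Electronic energies in the gas phase, barriers from the reactant at its lowest located minimum; both levels on geometries from B3LYP-D3(BJ)/def2-SVP. This step's barrier reads 5.9 kcal/mol at B3LYP-D3(BJ)/def2-SVP and 9.5 kcal/mol at ωB97M-V/def2-TZVP, a move by +3.6 kcal/mol. In its class 192 steps are computed alike, median move +3.8 kcal/mol; eight of ten moves range from +2.8 kcal/mol to +4.7 kcal/mol: this step lies inside that span. For a next step computed alike expect the barrier at ωB97M-V/def2-TZVP within 1.0 kcal/mol of its barrier at B3LYP-D3(BJ)/def2-SVP plus the class's median: eight of ten or more of the counted steps lay inside. This step's own barriers, 5.9 kcal/mol at B3LYP-D3(BJ)/def2-SVP and 9.5 kcal/mol at ωB97M-V/def2-TZVP, differ by 3.6 kcal/mol; adding the median gives 9.7 kcal/mol and leaves 0.2 kcal/mol: within the allowance. This step is one of the 192 steps counted.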